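At the reactant end of the path two separate molecules stand side by side, with every bond still as drawn. The first is `[CH:2]#[N+:4][CH2-:1]`, a chain of three heavy atoms in which the methylene carbon C1 carries the formal negative charge, the nitrogen N4 the formal positive charge, and C2 is the terminal carbon with one hydrogen. The second is `O=C(c1ccco1)[CH:9]=[CH2:5]`, a vinyl ketone whose carbonyl group links a furan ring to C9; C5 is the unsubstituted methylene end of the alkene. The product, `O=C(c1ccco1)[C@@H:9]1[CH:2]=[N:4][CH2:1][CH2:5]1`, is a ring of five atoms that holds C9, C2, N4, C1 and C5, with the furoyl group on C9.

Reading the two drawings against each other gives the list of changes. C2-C9 forms and C1-C5 forms, and these two new bonds close the ring. The alkene bond C9-C5 drops to a single bond, and the C2-N4 triple bond drops to a double bond. At the saddle point of the calculation, the ketone's carbonyl group is s-cis to the reacting C9-C5 double bond.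

Three matters are left open by the drawings. How high is the barrier? Where on the path does the transition state lie? Do the bonds change in a single sweep, or does the path pause between them? A note on conventions is needed for all that follows: the charges are IAO charges and the bond orders are of Wiberg's kind, in the IAO basis, and what follows is electronic energy at B3LYP-D3(BJ)/def2-SVP in the gas phase wherever nothing else is named, with each barrier counted from the complex of the two partners.

The place to look at the beginning of the stretch is the pair of gaps between the carbon termini of the two molecules. In the calculation, at 3% of the stretch of the path in which the bonds change the electronic energy at B3LYP-D3(BJ)/def2-SVP in the gas phase is 2.2 kcal/mol above the complex of the two partners, with C2-C9 at 2.81 Å (bond order 0.05), C1-C5 at 2.76 Å (0.08).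

The next thing to look for is the top of the energy profile. The computed path locates it as follows: the transition state lies at 31% of the stretch of the path in which the bonds change. Judged by how far the bond changes have come, the transition state is early. The climb to this point is a barrier in electronic energy above the complex of the two partners at B3LYP-D3(BJ)/def2-SVP in the gas phase that comes to 4.7 kcal/mol. A single-point energy on the same geometry yields a barrier in electronic energy above the complex of the two partners at ωB97M-V/def2-TZVP//B3LYP-D3(BJ)/def2-SVP in the gas phase that comes to 5.8 kcal/mol.

On the question of a pause, along the path the bonds change in one stage. For each of the two new bonds the progress can be given separately: C2-C9 reaches half of its change at 60% of the stretch of the path in which the bonds change, and C1-C5 reaches half of its change at 45% of that stretch.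

What remains is the product end, where the two carbon-carbon contacts of the new ring and the energy are the quantities to inspect. There, at 99% of the stretch of the path in which the bonds change the electronic energy at B3LYP-D3(BJ)/def2-SVP in the gas phase is 55.2 kcal/mol below the complex of the two partners, with C2-C9 at 1.70 Å (bond order 0.88), C1-C5 at 1.58 Å (0.98).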